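`COC(=O)[C@:1]12[C@](C)(SC)C[C@H:8]([CH:6]=[CH:2]1)[O:7][C:9]2=O`

C1 carries the ester group and is bonded to C2, to C9 and to a quaternary ring carbon with a methyl group and a methylthio group. C9 is a carbonyl carbon, and O7 joins it to C8. C8 carries one hydrogen and stands next to a methylene group of the ring, while C6 and C2 form the double bond of that six-membered ring. The reaction as drawn is `COC(=O)[C@:1]12[C@](C)(SC)C[C@H:8]([CH:6]=[CH:2]1)[O:7][C:9]2=O>>COC(=O)[C:1]1=[CH:2][CH:6]=[CH:8]C[C@@]1(C)SC.O=[C:9]=[O:7]`.

The step drawn here, read from left to right, is a retro-Diels-Alder loss of carbon dioxide from the bicyclic adduct of a 2-pyrone and an alkene.

What changes in the drawing? C1-C9 and C8-O7 break, so two bonds are lost and C9 leaves with O7 as carbon dioxide. C1-C2, C6-C8 and O7-C9 each rise to a double bond, and C2-C6 drops to a single bond.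

What should happen on the way? From the structures one would expect the two breaking bonds to behave differently. The forecaster reasoned that the ester group on C1 could delocalize a developing radical or partial charge as C1-C9 stretched. It expected C1-C9 to run ahead, with C8-O7 lagging. The forecaster argued that two strong bonds would have to be disrupted before the new pi system paid back, and that this would set the barrier. The forecaster expected the transition state near the middle of the path because both bonds should be long there and the new diene only partly formed. It expected a single stage with no intermediate along the way.

Two conventions apply from here on. Energies are given in electronic energy at B3LYP-D3(BJ)/def2-SVP in the gas phase, unless something else is named, and a barrier is counted from the minimum at the reactant end of the path. The bond orders are of Wiberg's kind, in the IAO basis and the charges are IAO charges.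

Where does the transition state lie? The transition state comes at 50% of the stretch of the path in which the bonds change. For C1-C9 and C8-O7, 50% into the stretch of the path in which the bonds change, the electronic energy at B3LYP-D3(BJ)/def2-SVP in the gas phase stands at 28.5 kcal/mol above the minimum at the reactant end of the path; C1-C9 is 1.84 Å long (bond order 0.55), C8-O7 is 2.13 Å long (0.28). Concerning the place of this saddle point, the blind forecast that the transition state would be central holds: the two breaking bonds have made 54% of their change in bond order at the transition state, on average: by that measure (under 40% early, over 60% late) it is central; where it lies on the way, in per cent of the stretch, is another measure.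

Do the two breaking bonds change together or one after the other? The blind forecast that C1-C9 would change before C8-O7 along the path does not hold: along the path C1-C9 lags behind C8-O7. C8-O7 is half changed at 38% of the stretch of the path in which the bonds change, and C1-C9 is half changed at 57% of that stretch.

How high is the saddle point? The climb comes out as a 35.6 kcal/mol barrier in electronic energy above the minimum at the reactant end of the path at ωB97M-V/def2-TZVP//B3LYP-D3(BJ)/def2-SVP in the gas phase. Beside it stands a 28.5 kcal/mol barrier in electronic energy above the minimum at the reactant end of the path at B3LYP-D3(BJ)/def2-SVP in the gas phase. The blind forecast of 32.0 kcal/mol for the barrier in electronic energy above the minimum at the reactant end of the path at B3LYP-D3(BJ)/def2-SVP in the gas phase came out 3.5 kcal/mol too high.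

How many stages does the path have? The blind forecast that the path would run in one stage holds: the path runs in one stage.

Past the transition state, C1-C9 and C8-O7 are again the bonds to read. 95% into the stretch of the path in which the bonds change, the electronic energy at B3LYP-D3(BJ)/def2-SVP in the gas phase stands at 8.3 kcal/mol above the minimum at the reactant end of the path; C1-C9 is 2.36 Å long (bond order 0.09), C8-O7 is 2.45 Å long (0.03). At 95% of that stretch the path is not yet at its end: the energy there lies 24.1 kcal/mol above the minimum at the product end of the path. The calculation gives a reaction energy in electronic energy between the minima at the two ends of the path at B3LYP-D3(BJ)/def2-SVP in the gas phase that comes to -15.8 kcal/mol.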